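B: How high is the barrier to this step, and what does its transition state look like?

A: Here is the step as drawn: `Cc1c2c(c(C[OH:2])n1-c1ccccc1)C(C)(C)C[C@]2(C)C(N)=O.CN(C)c1cc[n+:1]([C:7](C)=O)cc1.CC(=O)[O-:4]>>Cc1c2c(c(C[O:2][C:7](C)=O)n1-c1ccccc1)C(C)(C)C[C@]2(C)C(N)=O.CC(=O)[OH:4].CN(C)c1cc[n:1]cc1`

A: The change drawn is an acyl transfer from an acyl pyridinium ion to an alcohol, with a carboxylate taking the proton.

B: Three species meet here. What does each one bring?

A: In the substrate, O2 sits on a methylene group, which is attached to the ring carbon next to the nitrogen bearing the phenyl group. O2 carries H2. In the acetyl dimethylaminopyridinium, C7 is the acetyl carbonyl carbon, bonded to the ring nitrogen N1, and N1 bears the formal positive charge. The dimethylamino group stands on the ring carbon opposite N1. O4 is an oxygen of the acetate, with the formal negative charge.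

B: What else stands on C7?

A: A methyl group and the carbonyl oxygen.

B: Which bonds change?

A: O2-C7 forms and H2-O4 forms. C7-N1 breaks and O2-H2 breaks.

B: What separates O2 from C7 at the saddle point, and where does H2 stand between O2 and O4?

A: In the reactants, the breaking bonds show C7-N1 at 1.47 Å at the reactant end and an O2-H2 distance of 0.99 Å at the reactant end. The transition state has lengths of 1.97 Å for O2-C7 and 1.26 Å for H2-O4 and 1.53 Å for C7-N1 and 1.15 Å for O2-H2. In the products, the new bonds show O2-C7 measuring 1.36 Å at the path's end and an H2-O4 distance of 0.98 Å at the path's product end.

B: And the bonding at the saddle point?

A: To compare the bonds, bond orders are of Wiberg's kind, by GFN2-xTB. The forming bonds show an O2-C7 bond order of 0.30 at the saddle point and an H2-O4 bond order of 0.37. The breaking bonds show a C7-N1 bond order of 0.82 and an O2-H2 bond order of 0.46.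

B: How high is the barrier to that structure?

A: Gas-phase electronic energy is meant, measured from the reactant-side minimum; at the start of the path the molecules lie together as a single complex. The neural network potential OrbMol v2 produced the geometries and energies. The potential was trained to match ωB97M-V with def2-TZVPD. The electronic energies were corrected by a small network trained on related steps at the potential's target DFT level. For this step the computation returns a barrier that comes to 3.9 kcal/mol. The barrier starts from one conformer and arrangement of the partners, and a lower one may exist.

B: And the energy of the products?

A: The step comes out with a reaction energy of -18.7 kcal/mol, from one end of the path to the other, with the products still together as one complex. Electronic energies include no zero-point energy, while a hydrogen moves in this step. The path ends with the pyridine off the carbon, and a shallow adduct in between cannot be ruled out at the reference level.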